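The question is how far along its path the saddle point of this step lies, and how that stands among the steps of its class.

At the reactant end of the path, before any bond has started to change, the step as drawn is `O=[C:3]1[CH2:1][C:2](c2ncco2)=[C:9](C(F)(F)F)[CH2:7][O:6]1>>O=[C:3]=[O:6].FC(F)(F)[C:9]([C:2](c1ncco1)=[CH2:1])=[CH2:7]`. As drawn, from left to right, this step is a retro-hetero-Diels-Alder loss of carbon dioxide from a 3,6-dihydro-2-pyranone to a diene.

The reactant, `O=C1CC(c2ncco2)=C(C(F)(F)F)CO1`, is a six-membered ring of five carbons and one oxygen, and the ester group is part of that ring. The products are carbon dioxide, `O=C=O`, and the open-chain diene, `C=C(C(=C)C(F)(F)F)c1ncco1`.

A walk round the ring starts at the carbonyl carbon. C3 carries the carbonyl oxygen and is bonded to the ring oxygen O6 and to the methylene carbon C1. C1 is bonded to C2, and C2 is joined to C9 by the one double bond of the ring. C9 is bonded to a second methylene carbon, C7, and C7 is bonded to O6, which brings the walk back to C3.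

The substituents stand on the two alkene carbons. C2, the neighbour of C1, bears an oxazole ring, attached through the carbon that stands between the nitrogen and the oxygen of that ring. C9, the neighbour of C7, bears a trifluoromethyl group. Neither C2 nor C9 carries a hydrogen, whereas C1 and C7 carry two each.

Two bonds break in this step, C1-C3 and C7-O6. Each of them has a methylene carbon at one end: C1-C3 joins C1 to the carbonyl carbon, and C7-O6 joins C7 to the ring oxygen. The atoms C3 and O6 leave the ring as one molecule, with the carbonyl oxygen still on C3, and O6-C3 rises to a double bond. The four remaining ring atoms make up the chain of the diene. C1-C2 rises to a double bond, C9-C7 rises to a double bond, and C2-C9 drops to a single bond. The oxazole ring and the trifluoromethyl group stay on their carbons, which are now the two inner carbons of the diene, with C1 and C7 as its methylene ends.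

How far a bond has come means the share that it has made of its change in Wiberg bond order between the path's two ends; energies are electronic, at B3LYP-D3(BJ)/def2-SVP, in the gas phase, counted from the minimum at the reactant end of the path. 40.9 kcal/mol up to the saddle point, -0.3 kcal/mol from end to end of the path. At the saddle point C1-C3 measures 1.78 Å (bond order 0.60) and C7-O6 measures 2.19 Å (bond order 0.26). On the mean the two breaking bonds have come 55% of their way at the saddle point; the 409 steps of its class computed alike show a median of 53%, eight of ten between 50% and 56%: this step lies at the upper edge of that span, within a point of its end. Up to a reaction energy of -0.4 kcal/mol, their median, these steps make up the half with the lower reaction energies, with saddle points at a median of 53%; the other half at 54%: within a point of each other: in this class the two halves do not part; this step is of the half with the higher reaction energies. Its class beside two others computed alike, in the order of their median reaction energies; each gives that median and the median of how far the bonds have come at the saddle points: a Curtius rearrangement, 165 steps: -47.7 kcal/mol, 35%; a transfer of two hydrogens from formic acid to a carbonyl group, drawn as one step, 66 steps: -17.7 kcal/mol, 42%; this step's class, 409 steps: -0.4 kcal/mol, 53%. In 0 of every 100 steps of this step's class the bond that stands in C1-C3's place is further along at the saddle point than the one in C7-O6's, in 100 the other way round; in 0 the two are level or no call can be made; in this step C7-O6 is the further along. A next step of this step's class has 3 points to allow for around the class's median: eight of ten or more of its steps keep within that. At the more reliable ωB97M-V/def2-TZVP the median reaction energy for the Curtius rearrangement would be about -56 kcal/mol in place of -47.7 kcal/mol.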